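Student: One saddle point can be quoted in so many ways, so which number is the barrier of this step?

Tutor: Start with the drawing: `O=[S@:9]1[O:4][CH2:5][CH:8]=[CH:2][C@H:1]1C1CC1>>O=[S:9]=[O:4].C1CC1/[CH:1]=[CH:2]/[CH:8]=[CH2:5]`. On the left, C1 carries the cyclopropyl group and is bonded to S9 and C2. S9 carries a doubly bonded oxygen outside the ring and is joined to O4 inside it, and O4 is joined to the methylene carbon C5. The ring as drawn has six atoms.

The step drawn here, read from left to right, is a retro-hetero-Diels-Alder loss of sulfur dioxide from a sultine to a diene.

Reading the two sides against each other, C1-S9 and C5-O4 break. C1-C2 rises to a double bond, C8-C5 rises to a double bond, C2-C8 drops to a single bond, and O4-S9 rises to a double bond. The transition state is endo, with the reacting atoms in a ring of six atoms.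

The forecaster reasoned that the cyclopropyl group next to a breaking bond would lower the barrier by stabilizing positive character at C1. The forecaster thought that the carbon-oxygen bond at C5 was weak and the sulfur-carbon bond long, and that the ring should open with ease. The forecaster reasoned that two single bonds would go for one further double bond plus a strong sulfur-oxygen double bond. It expected the electronic energy of the products to lie above that of the reactant.

Now for numbers, with one convention settled: unless something else is named, an energy here is an electronic energy at ωB97M-V/def2-TZVP on geometries from B3LYP-D3(BJ)/def2-SVP in the gas phase, and a barrier is counted from the reactant at its lowest located minimum. The calculation finds a barrier in electronic energy above the reactant at its lowest located minimum at ωB97M-V/def2-TZVP//B3LYP-D3(BJ)/def2-SVP in the gas phase that comes to 25.6 kcal/mol. The blind forecast of 24.0 kcal/mol for the barrier in electronic energy above the reactant at its lowest located minimum at ωB97M-V/def2-TZVP//B3LYP-D3(BJ)/def2-SVP in the gas phase lies 1.6 kcal/mol under the calculated value and counts as a hit.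

That is the bare electronic energy, so let us walk through the other kinds. With zero-point energy, the saddle point shows a barrier in electronic energy with zero-point energy above the reactant at its lowest located minimum at ωB97M-V/def2-TZVP//B3LYP-D3(BJ)/def2-SVP in the gas phase that comes to 23.7 kcal/mol. In enthalpy, it shows a barrier in enthalpy above the reactant at its lowest located minimum at ωB97M-V/def2-TZVP//B3LYP-D3(BJ)/def2-SVP in the gas phase that comes to 23.9 kcal/mol. Free energy in the harmonic treatment gives a barrier in free energy (harmonic, 1 atm) above the reactant at its lowest located minimum at ωB97M-V/def2-TZVP//B3LYP-D3(BJ)/def2-SVP in the gas phase that comes to 23.2 kcal/mol. With the low modes after Grimme, the free energy gives a barrier in free energy (low modes after Grimme, 1 atm) above the reactant at its lowest located minimum at ωB97M-V/def2-TZVP//B3LYP-D3(BJ)/def2-SVP in the gas phase that comes to 23.3 kcal/mol.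

The standard state of a dissolved species is the fixed reference concentration to which its free energy is referred. On that concentration scale, the harmonic treatment gives a barrier in free energy (harmonic, 1 M) above the reactant at its lowest located minimum at ωB97M-V/def2-TZVP//B3LYP-D3(BJ)/def2-SVP in the gas phase that comes to 23.2 kcal/mol. The Grimme treatment gives a barrier in free energy (low modes after Grimme, 1 M) above the reactant at its lowest located minimum at ωB97M-V/def2-TZVP//B3LYP-D3(BJ)/def2-SVP in the gas phase that comes to 23.3 kcal/mol.

Next, keep the geometries and change the level: the barrier in electronic energy above the reactant at its lowest located minimum in the gas phase, always with the saddle point and the minima on both sides as optimised at B3LYP-D3(BJ)/def2-SVP, comes to 20.6 kcal/mol at B3LYP-D3(BJ)/def2-SVP, 25.6 kcal/mol at ωB97X-D/6-311+G(d,p), 28.5 kcal/mol at ωB97X-D/def2-SVP and 25.6 kcal/mol at ωB97M-V/def2-TZVP. Counted from the level of the geometry, going from B3LYP-D3(BJ)/def2-SVP to ωB97X-D/def2-SVP//B3LYP-D3(BJ)/def2-SVP, in electronic energy in the gas phase, raises the barrier, counted from the reactant at its lowest located minimum, by 7.9 kcal/mol. Likewise, going from B3LYP-D3(BJ)/def2-SVP to ωB97X-D/6-311+G(d,p)//B3LYP-D3(BJ)/def2-SVP, in electronic energy in the gas phase, raises the barrier, counted from the reactant at its lowest located minimum, by 5.0 kcal/mol.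

A continuum medium comes last: going from the gas phase to a conductor-like polarizable continuum model of toluene at B3LYP-D3(BJ)/def2-SVP, in electronic energy, moves the barrier, counted from the reactant at its lowest located minimum, by 0.5 kcal/mol, which counts as about the same. With the second model, going from the gas phase to the SMD (solvation model based on density) continuum model of toluene at B3LYP-D3(BJ)/def2-SVP, in electronic energy, moves the barrier, counted from the reactant at its lowest located minimum, by 0.5 kcal/mol, which counts as about the same.

Where does the step lead? The path closes with a reaction energy in electronic energy between the minima at the two ends of the path at ωB97M-V/def2-TZVP//B3LYP-D3(BJ)/def2-SVP in the gas phase that comes to 5.2 kcal/mol. The geometry's own level has a reaction energy in electronic energy between the minima at the two ends of the path at B3LYP-D3(BJ)/def2-SVP in the gas phase that comes to 6.4 kcal/mol. Separation brings a reaction energy in electronic energy between the separate, relaxed molecules of the two sides at ωB97M-V/def2-TZVP//B3LYP-D3(BJ)/def2-SVP in the gas phase that comes to 7.9 kcal/mol. The blind forecast of 6.0 kcal/mol for the reaction energy in electronic energy between the separate, relaxed molecules of the two sides at ωB97M-V/def2-TZVP//B3LYP-D3(BJ)/def2-SVP in the gas phase lies 1.9 kcal/mol under the calculated value and counts as a hit.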